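What the forecaster could see was the pair of drawn structures, the bonds that change, and the method to be used; no energy, no distance and no picture of the saddle point was on view. The starting aldehyde is `C[C:3](C)=[C:8](C)[CH:5](C)[CH:7]=O`. Its formyl carbon C7 hangs on the methine carbon C5, and C5 is joined to C8, one end of a double bond whose other end, C3, carries two methyl groups. In `C[C:3](C)([CH:7]=O)/[C:8](C)=[CH:5]\C` the formyl group sits on C3. So C3-C7 forms and C7-C5 breaks. On the drawing C8-C5 rises to a double bond and C3-C8 drops to a single bond. The four reacting atoms C3, C8, C5 and C7 make up a ring of four atoms at the transition state.

The forecaster reasoned that moving a single carbon across a three-carbon allyl unit is an intrinsically difficult process. It pictured the migrating carbon bridging both ends at once, with stretched contacts on either side. The forecaster thought that the carbonyl group would help somewhat by taking up electron density, and that the allyl part would be stabilised as a delocalised fragment. Even so, a large barrier was expected. On geometry, the forecaster argued that both ends are allylic and that the arrangement should be roughly symmetric. It reasoned that the bond to C3 would develop late at a carbon that becomes quaternary, so the forming contact should be the longer of the two. The breaking contact at C5 was expected to be somewhat shorter. Weighing the two alkenes against each other, the forecaster concluded that the transition state would be central.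

Now to the optimised saddle point, beginning with the new bond. The calculation finds C3-C7 measuring 1.99 Å at the transition state, on its way to C3-C7 measuring 1.53 Å at the product end of the path. The blind forecast of 2.30 Å for C3-C7 at the transition state was 0.31 Å too long. The old bond starts with C7-C5 measuring 1.52 Å at the reactant end of the path, and the saddle point has C7-C5 measuring 2.00 Å at the transition state. For this contact, the forecast of 2.15 Å for C7-C5 was 0.15 Å too long, which counts as a hit.

How much bonding is there in these two contacts? A word on definitions: by bond order is meant the Wiberg bond order in the IAO basis, by charge the IAO charge, at B3LYP-D3(BJ)/def2-SVP. The computed structure shows a bond order of 0.42 for C3-C7 at the transition state and a bond order of 0.43 for C7-C5. Along the carbon backbone it has a bond order of 1.22 for C8-C5 and a bond order of 1.20 for C3-C8. Counted as progress, the two forming and breaking bonds have made 50% of their change in bond order on average. The path has a single stage. As to where the saddle point lies between the two ends, the blind forecast that the transition state would be central holds: the transition state is central.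

That leaves the energies, and for these the level is ωB97M-V/def2-TZVP//B3LYP-D3(BJ)/def2-SVP in the gas phase and the energies are given in electronic energy, unless something else is named; a barrier is counted from the minimum at the reactant end of the path. The two ends of the path are separated by a reaction energy of 0.7 kcal/mol in electronic energy between the minima at the two ends of the path at ωB97M-V/def2-TZVP//B3LYP-D3(BJ)/def2-SVP in the gas phase. The climb to the four-membered arrangement comes out as a barrier of 50.3 kcal/mol in electronic energy above the minimum at the reactant end of the path at ωB97M-V/def2-TZVP//B3LYP-D3(BJ)/def2-SVP in the gas phase. The blind forecast of 45.0 kcal/mol for the barrier in electronic energy above the minimum at the reactant end of the path at ωB97M-V/def2-TZVP//B3LYP-D3(BJ)/def2-SVP in the gas phase was 5.3 kcal/mol too low.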